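Each of the two starting materials, `Fc1ccc([C@@H:6]2[CH2:1][CH:8]=[N:7]2)cc1` and `CO[C@@H:6]1[CH2:1][CH:8]=[N:7]1`, is a four-membered ring with one nitrogen. C8 and N7 share the double bond, C1 is a methylene, and C6 is the saturated carbon between C1 and N7. The one thing that differs sits on C6: a 4-fluorophenyl group in one member, a methoxy group in the other. The C1-C6 bond breaks and the ring opens. The open-chain products are `[CH2:1]=[CH:8]/[N:7]=[CH:6]/c1ccc(F)cc1` and `[CH2:1]=[CH:8]/[N:7]=[CH:6]/OC`. As drawn, N7-C6 rises to a double bond, C1-C8 rises to a double bond, and C8-N7 drops to a single bond. So the changed group stands directly on a reacting atom, not next to one.

The forecaster reasoned that C6 would turn from a tetrahedral carbon into a planar imine carbon as C1-C6 stretched. A group able to feed electron density into the developing p orbital at C6 should ease that change. The forecaster judged the oxygen lone pair of the methoxy group to be just that kind of help. The aryl ring should be a weaker donor, and the para fluorine should withdraw slightly. The forecaster expected the closed methoxy ring to give some of the advantage back. The forecaster concluded that the methoxy member would open with the lower barrier, and it guessed a size for the gap.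

Unless something else is named, an energy here is an electronic energy at ωB97M-V/def2-TZVP on geometries from B3LYP-D3(BJ)/def2-SVP in the gas phase, and a barrier is counted from the reactant at its lowest located minimum. The blind forecast that the methoxy member would have the lower barrier holds: the barrier in electronic energy above the reactant at its lowest located minimum at ωB97M-V/def2-TZVP//B3LYP-D3(BJ)/def2-SVP in the gas phase for the methoxy member, 24.7 kcal/mol, is lower than that for the 4-fluorophenyl member, 29.4 kcal/mol. For the gap itself, the blind forecast of 3.0 kcal/mol for the gap by which the methoxy member would lie below the other, both barriers taken in electronic energy above the reactant at its lowest located minimum at ωB97M-V/def2-TZVP//B3LYP-D3(BJ)/def2-SVP in the gas phase, came out 1.7 kcal/mol too small, which counts as a hit. Read from one member to the other, the barrier in electronic energy above the reactant at its lowest located minimum at ωB97M-V/def2-TZVP//B3LYP-D3(BJ)/def2-SVP in the gas phase of the methoxy member lies 4.7 kcal/mol below that of the 4-fluorophenyl member.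

Next, the two transition states. By bond order is meant the Wiberg bond order in the IAO basis, at B3LYP-D3(BJ)/def2-SVP. The bond to ask about is C1-C6, the one that breaks at the carbon carrying the group. The share of its change in bond order that C1-C6 has made at the transition state of the 4-fluorophenyl member, 44%, and that at the transition state of the methoxy member, 45%, are about the same. On where each saddle point lies along the path, the transition state is central in both members.

The open-chain products close the step. The reaction energy in electronic energy between the separate, relaxed molecules of the two sides at ωB97M-V/def2-TZVP//B3LYP-D3(BJ)/def2-SVP in the gas phase for the methoxy member, -15.3 kcal/mol, is lower than that for the 4-fluorophenyl member, -9.6 kcal/mol. Last comes the pair of barriers from the method behind the geometries, where the barrier in electronic energy above the reactant at its lowest located minimum at B3LYP-D3(BJ)/def2-SVP in the gas phase for the 4-fluorophenyl member, 25.5 kcal/mol, is higher than that for the methoxy member, 21.6 kcal/mol.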